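What can be read from the drawings before any energy is asked for? In `C/[N+:3]([CH2-:4])=[CH:6]/C#N` the nitrogen N3 bears a methyl group and a formal positive charge, C4 is a bare methylene end with the formal negative charge, and C6 carries a cyano group. In `CS(=O)(=O)/[CH:2]=[CH:9]/C` the methylsulfonyl group stands on C2 and a methyl group on C9. The product `CS(=O)(=O)[C@H:2]1[C@@H:6](C#N)[N:3](C)[CH2:4][C@@H:9]1C` is a five-membered ring. To reach it, C6-C2 forms and C4-C9 forms, and C2-C9 and N3-C6 each drop to a single bond. The transition state has the exo shape.

How high should the climb be? The forecaster reasoned that such a dipole is high in energy and meets the sulfonyl alkene with a small frontier-orbital gap. It thought the methyl group on C9 would push the barrier up somewhat. For the reaction energy, the forecaster argued that two pi bonds would be traded for two sigma bonds, and that a charge-separated species would collapse into a neutral ring.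

A number means nothing until its convention is fixed: energies are given in electronic energy at ωB97M-V/def2-TZVP//B3LYP-D3(BJ)/def2-SVP in the gas phase, unless something else is named, and a barrier is counted from the separated molecules. For the saddle point the calculation finds a 4.7 kcal/mol barrier in electronic energy above the separated molecules at ωB97M-V/def2-TZVP//B3LYP-D3(BJ)/def2-SVP in the gas phase. On that climb, the blind forecast of 10.0 kcal/mol for the barrier in electronic energy above the separated molecules at ωB97M-V/def2-TZVP//B3LYP-D3(BJ)/def2-SVP in the gas phase came out 5.3 kcal/mol too high. As for the energy of the whole step, the blind forecast of -40.0 kcal/mol for the reaction energy in electronic energy between the separate, relaxed molecules of the two sides at ωB97M-V/def2-TZVP//B3LYP-D3(BJ)/def2-SVP in the gas phase came out 22.4 kcal/mol too high.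

Is that barrier the only one that can be quoted? Vibrations come next: going from electronic energy to electronic energy with zero-point energy at B3LYP-D3(BJ)/def2-SVP in the gas phase raises the barrier, counted from the separated molecules, by 1.7 kcal/mol. Then the thermal terms: going from electronic energy to enthalpy at B3LYP-D3(BJ)/def2-SVP in the gas phase moves the barrier, counted from the separated molecules, by 1.0 kcal/mol, which counts as about the same. What does free energy do to it? The optimised structures yield a 20.3 kcal/mol barrier in free energy (harmonic, 1 atm) above the separated molecules at ωB97M-V/def2-TZVP//B3LYP-D3(BJ)/def2-SVP in the gas phase. How are the softest vibrations to be trusted? After Grimme, each vibration's entropy is placed between that of a harmonic oscillator and that of a free rotor, closer to the rotor the softer the vibration, while zero-point energy and enthalpy stay harmonic. With this treatment the step has a 20.5 kcal/mol barrier in free energy (low modes after Grimme, 1 atm) above the separated molecules at ωB97M-V/def2-TZVP//B3LYP-D3(BJ)/def2-SVP in the gas phase. Which standard state is meant remains to be asked, and the other choice brings an 18.6 kcal/mol barrier in free energy (low modes after Grimme, 1 M) above the separated molecules at ωB97M-V/def2-TZVP//B3LYP-D3(BJ)/def2-SVP in the gas phase.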